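The bond to be made in `CCCc1ccc(/[N:1]=[C:5](\C)[N:6]=[N+:7]=[N-:9])cc1>>CCCc1ccc(-[n:1]2[c:5](C)[n:6][n:7][n:9]2)cc1` is N1-N9, and no bond has to be broken outright. N9 is the terminal nitrogen of the azide group and N1 is the imine nitrogen, so the new bond joins the two ends of one open chain: N1, C5, N6, N7, N9. The other changes are changes of bond order along that chain. N1-C5, drawn as the double bond of the imine in the reactant, drops to a single bond in the product, where N1 carries three single bonds: to C5, to N9 and to the aryl group. C5-N6, drawn as a single bond from the imine carbon to the azide group, rises to a double bond. N6-N7, drawn as a double bond in the azide group, drops to a single bond. N6, N7 and N9 stay linked in the same order in the product, so the three nitrogens of the azide group all end up in the ring. The double bond N1-C5 is drawn with a defined geometry: the aryl group on N1 stands on the same side as the methyl group on C5, and therefore opposite the azide group. The lone pair of N1 thus stands on the azide side of that double bond, the side on which N9 has to arrive. The reactant is drawn with formal charges, plus on N7 and minus on N9; the product is drawn with none. Closure gives a tetrazole, a ring of five atoms, four of them nitrogen and one carbon, with the aryl group on N1 and the methyl group on C5. The propyl chain, para to N1 on the aryl ring, stays in place on both sides of the arrow. The reaction is written as a single step, with no intermediate drawn between the open azide and the ring. What height does the saddle point of this ring closure have? Energies are electronic, at B3LYP-D3(BJ)/def2-SVP; the barrier is counted from the minimum at the reactant end of the path; each number in a solvent rests on single points at the gas-phase geometries and is set against the gas phase; 0.5 kcal/mol or less counts as about the same. The calculation gives the closure of N1-N9 a barrier of 13.9 kcal/mol in the gas phase. Acetonitrile lowers the barrier by 0.6 kcal/mol in the conductor-like model and lowers it by 1.3 kcal/mol in SMD. Toluene lowers the barrier by 0.3 kcal/mol in the conductor-like model and lowers it by 1.0 kcal/mol in SMD: the first counts as about the same as in the gas phase. Between the two solvents in the conductor-like model the barrier differs by 0.3 kcal/mol, which counts as about the same. By charge is meant the IAO charge. The labelled atoms are the imine nitrogen N1, the imine carbon C5 and the azide nitrogens N6, N7 and N9, and the bonds that change at them are N1-N9, C5-N6, N1-C5, N6-N7 and N7-N9. At the transition state the labelled atoms bear 0.25 e less charge, signs aside, than at the reactant end of the path. Of every 100 steps computed alike whose labelled atoms bear over 0.10 e less charge, signs aside, at the transition state, acetonitrile in the conductor-like model lowers the barrier in 31, leaves it about the same in 35 and raises it in 34: this step is one of the 31 with the lower barrier; in SMD acetonitrile lowers this step's barrier.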